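`C1CCC([C:8]([CH:3]=[C:7]=[O:2])=[O:9])C1.C[C:10]#[CH:5]>>C[c:10]1[c:7](=[O:2])[cH:3][c:8](C2CCCC2)[o:9][cH:5]1`

`Clc1ccc([C:8]([CH:3]=[C:7]=[O:2])=[O:9])cc1.C[C:10]#[CH:5]>>C[c:10]1[c:7](=[O:2])[cH:3][c:8](-c2ccc(Cl)cc2)[o:9][cH:5]1`

The two reactions drawn here belong to one class: read from left to right, each is a [4+2] cycloaddition of an alpha-oxoketene with an alkyne to a 4H-pyran-4-one.

The one change between the two structures is the group on C8: a cyclopentyl ring in the cyclopentyl member, and a benzene ring with chlorine on the carbon opposite its point of attachment in the 4-chlorophenyl member. Everything else in the two drawings is the same, with the same atom labels in both members. The first molecule is an alpha-oxoketene: C8 is a ketone carbon with its oxygen O9, and it is joined to C3, which carries one hydrogen. C3 is doubly bonded to C7, and C7 is doubly bonded to O2, which makes up the ketene end. The second molecule is propyne: C5 is the end carbon of the triple bond and carries a hydrogen, while C10 carries the methyl group. Two bonds form, O9-C5 and C7-C10. No bond is drawn as breaking. C8-C3 rises to a double bond, O9-C8 drops to a single bond, and C3-C7 drops to a single bond. C5-C10 goes from a triple bond to a double bond. The changed group stands on C8, which gets no new neighbour of its own but is directly bonded to O9, an atom that gains a new bond. Each product holds a six-membered ring with one oxygen in it. That ring runs O9, C5, C10, C7, C3, C8, with O2 as a ketone oxygen on C7, the methyl group on C10 and the changed group on C8.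

For either member a barrier is the height above the separated molecules; electronic energy and the level B3LYP-D3(BJ)/def2-SVP apply to every barrier here; each structure is the one optimised in the gas phase, with the solvent model added by a single-point calculation; at 1.0 kcal/mol or less a gap counts as too close to call.

In the gas phase the calculation gives 18.1 kcal/mol for the cyclopentyl member and 16.3 kcal/mol for the 4-chlorophenyl member; the 4-chlorophenyl member's is the lower by 1.8 kcal/mol.

The barriers in a conductor-like polarizable continuum model of acetonitrile are 21.1 kcal/mol for the cyclopentyl member and 19.7 kcal/mol for the 4-chlorophenyl member: the 4-chlorophenyl member has the lower barrier, by 1.4 kcal/mol.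

The cyclopentyl member's barrier moves by +3.0 kcal/mol from the gas phase to the conductor-like model of acetonitrile, the 4-chlorophenyl member's by +3.4 kcal/mol: the gap (the 4-chlorophenyl member's barrier less the cyclopentyl member's) goes from -1.8 kcal/mol to -1.4 kcal/mol and so moves by 0.4 kcal/mol.

With 299 pairs of 216 reactions of this class counted, a barrier's move has a median size of 2.6 kcal/mol, a gap's move one of 0.4 kcal/mol, and eight of ten gaps move by no more than 0.7 kcal/mol; where the gap is called in the gas phase, in 196 pairs, the order holds in the conductor-like model of acetonitrile in 170, turns in 2 and is too close to call in 24; this pair is one of those counted.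

Turning to a further pair of the class, the estimate of the gap in the conductor-like model of acetonitrile is the gap in the gas phase, to within 0.7 kcal/mol in eight cases of ten; a single barrier is another matter: its median move, 2.6 kcal/mol, is at least twice the gap's, 0.4 kcal/mol; these numbers leave aside how near the continuum model comes to the truth.

With 0.4 kcal/mol, the move of this pair's gap lies within the allowance of 0.7 kcal/mol; the order of the two holds, with the 4-chlorophenyl member the lower in the gas phase as in the conductor-like model of acetonitrile.

How often such an estimate holds was counted on some computed cases of the class; for further cases it may hold less often.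

With the geometries unchanged, a better level, ωB97M-V/def2-TZVP, gives gas-phase barriers of 25.8 kcal/mol for the cyclopentyl member and 24.5 kcal/mol for the 4-chlorophenyl member.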